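In `C[C:2](C)=[CH:6][C:9](C(F)(F)F)=[O:8].CCS[CH:1]=[CH2:3]>>CCS[C@@H:1]1[O:8][C:9](C(F)(F)F)=[CH:6][C:2](C)(C)[CH2:3]1`, C2 carries two methyl groups, C9 carries a trifluoromethyl group and the carbonyl oxygen O8, and C6 stands between C2 and C9. On the other partner, C1 carries the ethylthio group and C3 is a bare methylene end. C2-C3 forms and O8-C1 forms, which closes a six-membered ring in the product. C6-C9 rises to a double bond, while C2-C6 drops to a single bond, as do C9-O8 and C3-C1.

The step drawn here, read from left to right, is a hetero-Diels-Alder reaction of a heterodiene with an alkene.

The forecaster reasoned that the trifluoromethyl group would lower the accepting orbital of the heterodiene. It reasoned that the sulfur lone pair would raise the donating orbital of the vinyl group. The forecaster concluded that the two partners would be well matched. The forecaster expected the two methyl groups on C2 to raise the barrier. The forecaster reasoned that turning two pi bonds into two sigma bonds would release energy. It expected the lost conjugation and the new quaternary carbon to pull part of that gain back.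

The setting, unless another is named: electronic energy, ωB97M-V/def2-TZVP//B3LYP-D3(BJ)/def2-SVP, the gas phase, with a barrier measured from the separated molecules. The calculation gives a barrier of 15.4 kcal/mol at ωB97M-V/def2-TZVP//B3LYP-D3(BJ)/def2-SVP in the gas phase, in electronic energy, above the separated molecules. As for the height of the saddle point, the blind forecast of 19.0 kcal/mol for the barrier in electronic energy above the separated molecules at ωB97M-V/def2-TZVP//B3LYP-D3(BJ)/def2-SVP in the gas phase came out 3.6 kcal/mol too high.

A second zero lies at the minimum that the two partners form, and the same saddle point there carries a barrier of 22.3 kcal/mol at ωB97M-V/def2-TZVP//B3LYP-D3(BJ)/def2-SVP in the gas phase, in electronic energy, above the complex of the two partners. Counted from the complex of the two partners the barrier in electronic energy at B3LYP-D3(BJ)/def2-SVP in the gas phase is 10.8 kcal/mol higher than counted from the separated molecules. The depth of the complex is no sharp number here: in a double-zeta basis close partners borrow each other's basis functions, and that lowers both the complex and the transition state by a few kcal/mol against the separated molecules.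

The next question is what other levels give for one and the same set of structures. On the geometries optimised at B3LYP-D3(BJ)/def2-SVP, the saddle point's and those of the minima on both sides, the barrier in electronic energy above the separated molecules in the gas phase comes to 8.3 kcal/mol at B3LYP-D3(BJ)/def2-SVP, 13.1 kcal/mol at B3LYP-D3(BJ)/def2-TZVP, 6.5 kcal/mol at PBE0-D3(BJ)/def2-SVP, 17.0 kcal/mol at ωB97X-D/def2-TZVP and 15.4 kcal/mol at ωB97M-V/def2-TZVP. Changing the basis set alone is the first move away from the level of the geometries. Set against B3LYP-D3(BJ)/def2-SVP, B3LYP-D3(BJ)/def2-TZVP//B3LYP-D3(BJ)/def2-SVP raises the barrier, counted from the separated molecules, by 4.8 kcal/mol; both barriers are in electronic energy in the gas phase. Changing the functional alone is the second move. Set against B3LYP-D3(BJ)/def2-SVP, PBE0-D3(BJ)/def2-SVP//B3LYP-D3(BJ)/def2-SVP lowers the barrier, counted from the separated molecules, by 1.8 kcal/mol; both barriers are in electronic energy in the gas phase. The third move changes functional and basis set at once. Set against B3LYP-D3(BJ)/def2-SVP, ωB97X-D/def2-TZVP//B3LYP-D3(BJ)/def2-SVP raises the barrier, counted from the separated molecules, by 8.7 kcal/mol; both barriers are in electronic energy in the gas phase.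

Four continuum treatments of a solvent come last, two for each of two solvents. Going from the gas phase to a conductor-like polarizable continuum model of toluene at B3LYP-D3(BJ)/def2-SVP, in electronic energy, moves the barrier, counted from the separated molecules, by 0.4 kcal/mol: the two values count as about the same. The second model of that solvent comes next. Going from the gas phase to the SMD (solvation model based on density) continuum model of toluene at B3LYP-D3(BJ)/def2-SVP, in electronic energy, raises the barrier, counted from the separated molecules, by 1.1 kcal/mol. The other solvent then takes its turn. Going from the gas phase to a conductor-like polarizable continuum model of acetonitrile at B3LYP-D3(BJ)/def2-SVP, in electronic energy, moves the barrier, counted from the separated molecules, by 0.5 kcal/mol: the two values count as about the same. Its second model closes the series. Going from the gas phase to the SMD (solvation model based on density) continuum model of acetonitrile at B3LYP-D3(BJ)/def2-SVP, in electronic energy, moves the barrier, counted from the separated molecules, by 0.8 kcal/mol: the two values count as about the same.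

Where the step leads is the last question. The path shows a reaction energy of -18.1 kcal/mol at B3LYP-D3(BJ)/def2-SVP in the gas phase, in electronic energy, between the minima at the two ends of the path. The same path shows a reaction energy of -23.7 kcal/mol at ωB97M-V/def2-TZVP//B3LYP-D3(BJ)/def2-SVP in the gas phase, in electronic energy, between the minima at the two ends of the path. The two sides show a reaction energy of -30.3 kcal/mol at ωB97M-V/def2-TZVP//B3LYP-D3(BJ)/def2-SVP in the gas phase, in electronic energy, between the separate, relaxed molecules of the two sides. The blind forecast of -22.0 kcal/mol for the reaction energy in electronic energy between the separate, relaxed molecules of the two sides at ωB97M-V/def2-TZVP//B3LYP-D3(BJ)/def2-SVP in the gas phase came out 8.3 kcal/mol too high.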